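`C1CC1[N+:5](=[CH2:3])[O-:1].N#CC[C:7]#[CH:2]>>N#CC[C:7]1=[CH:2][O:1][N:5](C2CC2)[CH2:3]1`

`c1ccc([N+:5](=[CH2:3])[O-:1])cc1.N#CC[C:7]#[CH:2]>>N#CC[C:7]1=[CH:2][O:1][N:5](c2ccccc2)[CH2:3]1`

Taken from left to right as drawn, the one reaction is a 1,3-dipolar cycloaddition of a nitrone to an alkyne and so is the other.

Single change between the two: the group on N5, cyclopropyl in the cyclopropyl member, phenyl in the phenyl member. Left-hand side, each member: two molecules. One is the nitrone, with N5 bonded to the changed group, to O1 and, by a double bond, to the methylene carbon C3; formal plus charge on N5, formal minus charge on O1. The other is the same alkyne in both members, with the triple bond C7-C2, the hydrogen on C2 and a cyanomethyl group on C7. Right-hand side, each member: one neutral molecule with a five-membered ring, running N5, O1, C2, C7, C3 and back to N5. New on the right: C3-C7 and O1-C2, two bonds that close the ring. Gone from the left: the double bond C3-N5, which drops to a single bond, and the triple bond C7-C2, which drops to a double bond. The formal charges on N5 and O1 are gone as well. On both sides the changed group is bonded to N5, so it sits on an atom whose bonds change, and next to C3 and O1, the atoms that take the new bonds. C7 and C2 are further off, each one atom beyond those.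

Both reaction energies are defined alike: the difference between the separate, relaxed molecules of the two sides, with the left-hand side subtracted; the reaction energies compared are electronic ones, from the single level B3LYP-D3(BJ)/def2-SVP; lower means more negative or less positive, and a lower member is named only where the two differ by more than 1.0 kcal/mol; reactants and products keep their gas-phase structures, and the solvent model is applied to these in a single-point calculation.

The cyclopropyl member's reaction energy in the gas phase amounts to -52.5 kcal/mol, the phenyl member's to -56.8 kcal/mol; the difference comes to 4.3 kcal/mol, and the lower value belongs to the phenyl member.

In a conductor-like polarizable continuum model of toluene the reaction energy of the cyclopropyl member is -50.2 kcal/mol and that of the phenyl member -54.2 kcal/mol; the difference comes to 4.0 kcal/mol, and the lower value belongs to the phenyl member.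

The difference, the phenyl member's reaction energy less the cyclopropyl member's, is itself a reaction energy: that of a formal exchange, the phenyl member's reaction run forwards and the cyclopropyl member's run backwards.

From the gas phase to the conductor-like model of toluene, +2.3 kcal/mol is the shift of the cyclopropyl member's reaction energy and +2.6 kcal/mol that of the phenyl member's; that takes the difference from -4.3 kcal/mol to -4.0 kcal/mol: a change of 0.3 kcal/mol.

Within the class (301 counted pairs from 307 reactions), the median sizes are 2.9 kcal/mol for the shift of a reaction energy and 0.2 kcal/mol for the change of a difference; in eight pairs out of ten the change stays at 0.5 kcal/mol or less; for the 193 pairs that can be ranked in the gas phase, the ranking in the conductor-like model of toluene is the same in 183, reversed in none and too close to call in 10; this pair was itself counted.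

If a further pair from the class is to be judged, the difference in the gas phase is kept as the estimate in the conductor-like model of toluene, with 0.5 kcal/mol either way covering eight cases out of ten; in 183 of the 193 ranked pairs the lower member stays the same; one reaction energy alone shifts by 2.9 kcal/mol in the median, at least double the 0.2 kcal/mol of a difference; what is measured is the change of medium, not the error of the continuum model.

This pair's own difference changes by 0.3 kcal/mol between the two settings, within the rule's 0.5 kcal/mol; the ranking is the same both times: the phenyl member lies lower in the gas phase and in the conductor-like model of toluene.

How often such an estimate holds was counted on some computed cases of the class; for further cases it may hold less often.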